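Start with the groups on and next to the reacting atoms, which you can read straight off this drawing: `C[N:2]1[C:1](=[O:7])[C:9](=O)[C:5](Cl)=[C:4]1c1ccc(F)cc1>>C/[N:2]=[C:4](\c1ccc(F)cc1)[C:5](Cl)=[C:9]=O.[C-:1]#[O+:7]`. As drawn, from left to right, this step is a loss of carbon monoxide from a pyrrole-2,3-dione to an imidoylketene. The reactant, `C[N:2]1[C:1](=[O:7])[C:9](=O)[C:5](Cl)=[C:4]1c1ccc(F)cc1`, is a five-membered ring of one nitrogen and four carbons. What does N2 carry? A methyl group, besides its ring bonds to C1 and C4. C1 and C9 are neighbouring carbonyl carbons: C1 bears O7, and C9 bears an oxygen without a label. C5 carries a chlorine atom, C4 carries a phenyl ring with a fluorine at its para position, and C5-C4 is the ring's carbon-carbon double bond.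

Now the other side. What are the two products? One is the open-chain molecule `C/[N:2]=[C:4](/[C:5](Cl)=[C:9]=O)c1ccc(F)cc1`, and the other is carbon monoxide, `[C-:1]#[O+:7]`, which consists of C1 and O7. Which bonds are gone? Two: N2-C1 and C1-C9 break, and these two cuts take C1 and O7 out of the ring. Does any new pair of atoms become bonded? No, you will find none in the drawing. What you find are new multiple bonds between atoms that were already neighbours. N2-C4 rises to a double bond, and C5-C4 drops to a single bond. C9-C5 rises to a double bond, which gives C9 two double bonds, one to C5 and one to its oxygen. C1-O7 is drawn double in the reactant and triple in carbon monoxide, with a formal negative charge on C1 and a formal positive charge on O7.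

Electronic energies in the gas phase are used throughout; reaction energies are differences between the separate, relaxed molecules of the two sides; both levels are run on one set of geometries, from B3LYP-D3(BJ)/def2-SVP. At B3LYP-D3(BJ)/def2-SVP this step's reaction energy is 46.8 kcal/mol; at B3LYP-D3(BJ)/def2-TZVP it is 38.3 kcal/mol: the reaction energy shifts by -8.5 kcal/mol. Within the class, over 226 counted steps, the median shift is -9.1 kcal/mol and eight of ten fall between -9.6 kcal/mol and -8.5 kcal/mol; this step, one of those counted, lies at the upper end of that span. For a further step of this class, its reaction energy at B3LYP-D3(BJ)/def2-SVP less 9.1 kcal/mol stands for the one at B3LYP-D3(BJ)/def2-TZVP, with a margin of 0.6 kcal/mol, that span's farthest reach from its median; the margin is on the shift between the two levels alone, not on how accurate either level is. On this step: 46.8 kcal/mol less 9.1 kcal/mol gives 37.7 kcal/mol; at B3LYP-D3(BJ)/def2-TZVP the calculation gives 38.3 kcal/mol; 0.6 kcal/mol apart, inside the margin.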